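Notes on one azide, one alkyne and the two ways of joining them. Start with what the drawing gives. The azide `COC[N:5]=[N+:1]=[N-:8]` is a chain of three nitrogens: N5 carries the methoxymethyl group, N1 sits in the middle, and N8 at the outer end carries no group at all. The alkyne `COC(=O)C[C:7]#[CH:3]` has two reacting carbons. C7 carries a methylene group that leads on to the methyl ester, and C3 carries a hydrogen. One methylene separates the ester group from the triple bond. So each molecule brings one reacting end with a group on it and one without: N5 against N8, C7 against C3.

Two bonds must form whichever way the molecules meet, and the question is which atom pairs with which. On the substituted carbon at terminal nitrogen path, `COC[N:5]=[N+:1]=[N-:8].COC(=O)C[C:7]#[CH:3]>>COC[n:5]1[n:1][n:8][c:7](CC(=O)OC)[cH:3]1`, N5-C3 and N8-C7 form, and the product is `COC[n:5]1[cH:3][c:7](CC(=O)OC)[n:8][n:1]1`. There the two groups stand on ring atoms that share no bond, N5 and C7. On the substituted carbon at substituted nitrogen path, `COC[N:5]=[N+:1]=[N-:8].COC(=O)C[C:7]#[CH:3]>>COC[n:5]1[n:1][n:8][cH:3][c:7]1CC(=O)OC`, N5-C7 and N8-C3 form, and the product is `COC[n:5]1[n:1][n:8][cH:3][c:7]1CC(=O)OC`. Here N5 and C7 are bonded to each other, and the two groups stand on neighbouring ring atoms. Either product is a five-membered ring of three nitrogens and two carbons.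

The forecaster reasoned that the methylene would keep the ester group out of conjugation with the triple bond and leave just a weak inductive pull on the alkyne. It reasoned that the alkyne would then behave close to an ordinary terminal alkyne and that the orbital bias between the two orientations would be weak. The forecaster expected that the two groups would get in each other's way on neighbouring ring atoms, and that this contact would tip the balance. The forecaster expected that the substituted carbon at terminal nitrogen path would have the lower barrier.

What follows is electronic energy at ωB97M-V/def2-TZVP on geometries from B3LYP-D3(BJ)/def2-SVP in the gas phase, with each barrier counted from the separated molecules, wherever nothing else is named. On the two barriers, the blind forecast that the substituted carbon at terminal nitrogen path would have the lower barrier does not hold: the barrier in electronic energy above the separated molecules at ωB97M-V/def2-TZVP//B3LYP-D3(BJ)/def2-SVP in the gas phase on the substituted carbon at terminal nitrogen path, 18.0 kcal/mol, and that on the substituted carbon at substituted nitrogen path, 17.1 kcal/mol, are about the same.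

Now the saddle points, path by path. Bond orders are Wiberg bond orders in the IAO basis, at B3LYP-D3(BJ)/def2-SVP. On the substituted carbon at terminal nitrogen path the reacting atoms form a ring of five atoms, with N5 reaching for C3 and N8 reaching for C7. In the optimised structure, N5-C3 at the transition state of the substituted carbon at terminal nitrogen path, 2.14 Å, is shorter than N8-C7, 2.21 Å. As for progress, at the transition state of the substituted carbon at terminal nitrogen path, N5-C3 and N8-C7 are about equally far along.

The other orientation swaps the partners: C3 meets N8, and C7 meets N5. At that saddle point the computed distances give N8-C3 at the transition state of the substituted carbon at substituted nitrogen path, 2.11 Å, is shorter than N5-C7, 2.22 Å. On progress again, N8-C3 and N5-C7 are about equally far along at the transition state of the substituted carbon at substituted nitrogen path.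

Back to the energy gap between these two structures. The barrier in electronic energy above the separated molecules at ωB97M-V/def2-TZVP//B3LYP-D3(BJ)/def2-SVP in the gas phase of the substituted carbon at substituted nitrogen path and that of the substituted carbon at terminal nitrogen path lie 0.9 kcal/mol apart, which counts as about the same. In the calculation, the substituted carbon at substituted nitrogen path and the substituted carbon at terminal nitrogen path lie too close to name a winner.

What separates the two transition states, then? Position along the path comes next: the transition state is early in both paths. Two further measures at the saddle points go side by side: the two paths are about the same in the mean share of their change in bond order that the two forming bonds have made and the synchronicity, all at the transition state.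

Now the product side of the fork. Here the reaction energy in electronic energy between the separate, relaxed molecules of the two sides at ωB97M-V/def2-TZVP//B3LYP-D3(BJ)/def2-SVP in the gas phase on the substituted carbon at terminal nitrogen path, -77.3 kcal/mol, and that on the substituted carbon at substituted nitrogen path, -77.4 kcal/mol, are about the same.

One more pair of barriers belongs in these notes: the barrier in electronic energy above the separated molecules at B3LYP-D3(BJ)/def2-SVP in the gas phase on the substituted carbon at substituted nitrogen path, 10.5 kcal/mol, is lower than that on the substituted carbon at terminal nitrogen path, 11.8 kcal/mol.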